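`[CH:7]#[N+:6][CH2-:9].c1ccc(C[CH:1]=[CH2:2])cc1>>c1ccc(C[C@H:1]2[CH:7]=[N:6][CH2:9][CH2:2]2)cc1`

`[CH:7]#[N+:6][CH2-:9].N#CC[CH:1]=[CH2:2]>>N#CC[C@H:1]1[CH:7]=[N:6][CH2:9][CH2:2]1`

Each of the two reactions drawn here, read from left to right, is a 1,3-dipolar cycloaddition of a nitrile ylide to an alkene.

The single change between the two structures is the group on C1 of the alkene: a benzyl group in the benzyl member, a cyanomethyl group in the cyanomethyl member. In each case a methylene carbon joins the group to C1; that carbon bears a phenyl ring in the benzyl member and a cyano group in the cyanomethyl member. C1 is a reacting atom: the group stands directly on an atom that gains a bond. The nitrile ylide is the same in both members: C7 carries one hydrogen and is triply bonded to N6, which bears a positive formal charge, and N6 is singly bonded to C9, a methylene carbon with a negative formal charge. In the alkene, C1 carries one hydrogen and is doubly bonded to C2, a terminal methylene carbon. In both members two bonds form, C7-C1 and C9-C2, and no bond breaks as drawn. C1-C2 drops to a single bond, and the carbon-nitrogen triple bond of the ylide appears as a double bond in the product. Each product is a neutral five-membered cyclic imine of C1, C7, N6, C9 and C2, with its double bond between C7 and N6. C1, now a stereocentre bearing the changed group, stands next to C7 in the ring.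

A gap is called only where it is larger than 1.0 kcal/mol; both members' barriers are counted from the separated molecules; both kinds of energy rest on the geometries computed at B3LYP-D3(BJ)/def2-SVP, and the harmonic frequencies are computed there too; every barrier below is computed at B3LYP-D3(BJ)/def2-SVP in the gas phase; a free energy here means 298.15 K and an ideal gas at 1 atm for every molecule; the free energy, unlike the electronic energy, counts that two separate molecules give up free motion to reach one saddle point. In electronic energy the barrier is 4.4 kcal/mol for the benzyl member and 2.4 kcal/mol for the cyanomethyl member; the gap is 2.0 kcal/mol, and the lower barrier is the cyanomethyl member's. In free energy, the benzyl member has a barrier of 17.6 kcal/mol and the cyanomethyl member one of 15.7 kcal/mol; the cyanomethyl member's is the lower by 1.9 kcal/mol. From electronic energy to free energy the benzyl member's barrier moves by +13.2 kcal/mol and the cyanomethyl member's by +13.3 kcal/mol: the gap (the cyanomethyl member's barrier less the benzyl member's) goes from -2.0 kcal/mol to -1.9 kcal/mol and so moves by 0.1 kcal/mol. Over 84 counted pairs, made of 96 reactions of this class, the same change of the kind of energy moves a barrier by 13.1 kcal/mol in the median and a pair's gap by 0.3 kcal/mol, sizes without sign; eight of ten gaps move by 0.7 kcal/mol or less; taken over the 57 pairs whose gap is called in electronic energy: the same order in free energy in 55, the other order in none, too close to call in 2; this pair is among those counted. Where a further pair of the class comes in, the gap in free energy is usually found within 0.7 kcal/mol of the gap in electronic energy; the barriers themselves move at least twice as far: 13.1 kcal/mol in the median against 0.3 kcal/mol; how true the harmonic treatment is lies outside these numbers. This pair's gap moves by 0.1 kcal/mol, within the allowance of 0.7 kcal/mol; the cyanomethyl member has the lower barrier in electronic energy and in free energy alike: the order holds.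

How often such an estimate holds was counted on some computed cases of the class; for further cases it may hold less often.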